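All the reacting atoms sit in one molecule, as the labelled structures make plain: `C1CCC(CCCC(=O)c2[c:8]c(N(C[CH:5]=[CH2:9])C(=O)c3cnccc3)c(C)cc2)CC1>>C(CC1CCCCC1)CC(=O)c1ccc(C)c2N(C(c3cnccc3)=O)C[CH:5][CH2:9][c:8]12`. In the reactant, C8 is the ring carbon that carries the unpaired electron. One of its neighbours in the benzene ring bears a ketone group, whose chain runs through three methylene groups to a cyclohexyl ring. The other neighbour bears the amide nitrogen, and the next ring carbon carries a methyl group. The nitrogen also holds a pyridine carbonyl group and the allyl group. In the allyl group, C5 is the inner alkene carbon, joined to the methylene on nitrogen, and C9 is the terminal alkene carbon. As drawn, the step is a six-membered ring closure by an aryl radical on an allyl group. C9-C8 forms, and C9-C5 becomes a single bond; as drawn, no bond breaks. The new ring runs through C8, the ring carbon bearing nitrogen, the nitrogen, the methylene, C5 and C9, and in the product the unpaired electron stands on C5.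

What separates C9 from C8 in the transition state, and how long is the alkene bond there? The optimised structure has C9-C8 measuring 2.27 Å at the saddle point, with C9-C5 measuring 1.35 Å at the saddle point. Beside this stands C9-C5 at 1.32 Å at the reactant end of the path. The new ring carries C9-C8 at 1.52 Å at the product end of the path and C9-C5 at 1.49 Å at the product end of the path.

What is the barrier, and where does the step finish? For the energies, the measure is gas-phase free energy (Grimme's treatment of low modes, 1 atm and 298 K), from the minimum at the start of the path. The structures and energies stem from OrbMol v2 (a neural network potential). The ring closure has a barrier of 7.7 kcal/mol. For the whole step the computation finds a reaction energy of -29.6 kcal/mol between the two end minima. A single initial conformer underlies the barrier. The potential was trained to match ωB97M-V in def2-TZVPD.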